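Bonds to track in `FC(F)(F)C[CH2:1][N+:2]#[C-:3]>>FC(F)(F)C[CH2:1][C:3]#[N:2]`: C1-C3 has to form and C1-N2 has to break. As drawn, from left to right, this step is a rearrangement of an isocyanide to a nitrile.

Left side first. The molecule is a short open chain with no ring anywhere. A trifluoromethyl group stands at one end, its three fluorines all on one carbon. That carbon is joined to an unlabelled methylene carbon, and this one is joined to C1. C1 is a methylene carbon as well, so it carries two hydrogens, and its fourth bond goes to N2. N2 is drawn with a formal plus charge and C3 with a formal minus charge. Those two atoms share a triple bond, and C3 is the terminal atom of the molecule: it bears no hydrogen and no other group. Counting carbons, the left side has four, three in the chain plus C3, and nitrogen stands between C1 and C3.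

The reacting atoms are C1, N2 and C3. C1 keeps its two hydrogens and its unlabelled neighbour on both sides of the arrow. The trifluoromethyl group and the methylene carbon next to it are bystanders in the drawing: none of their bonds changes.

New in the product is the C1-C3 bond. C1 now bears C3, the four carbons make one unbroken chain, and N2 is the terminal atom, bonded to C3 alone. The formal charges of the left side are gone, and the triple bond stands between the same two atoms as before.

Electronic energies in the gas phase, barriers from the reactant at its lowest located minimum; both levels on geometries from B3LYP-D3(BJ)/def2-SVP. The barrier of this step: 44.0 kcal/mol at B3LYP/def2-SVP; 43.9 kcal/mol at B3LYP-D3(BJ)/def2-SVP; the move, -0.1 kcal/mol. For that change the class's median is +0.2 kcal/mol over 192 steps computed alike; eight of ten lie between -0.1 kcal/mol and +0.4 kcal/mol; this step lies at the lower edge of that span. A small median move, +0.2 kcal/mol: on a next step of this class computed alike allow for 0.3 kcal/mol around the barrier at B3LYP/def2-SVP with the median added: so near the sum came to the barrier at B3LYP-D3(BJ)/def2-SVP in eight of ten or more of these steps. Held against this step: the sum, 44.2 kcal/mol, lies 0.3 kcal/mol from the barrier at B3LYP-D3(BJ)/def2-SVP, 43.9 kcal/mol: inside the allowance.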